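`N/[N:8]=[C:3](\N)C[C:5](=O)[NH2:1]`

Two bonds have to be made and one broken: C5-C3 forms, N1-N8 forms, and C5-N1 breaks. The reactant is `N/[N:8]=[C:3](\N)C[C:5](=O)[NH2:1]`, an open chain in which the carbonyl carbon C5 carries the amino group N1 and is joined through one methylene group to C3. C3 bears an amino group of its own and is drawn with a double bond to N8, and N8 in turn carries a terminal amino group. The product is `N[N:8]([C@@:3]1(N)C[C:5]1=O)[NH2:1]`. In it C5 is bonded directly to C3, so C3, the methylene carbon and C5 make up a ring of three carbon atoms with the carbonyl oxygen still on C5. The amino group N1 has left C5 and now stands on N8, which therefore holds two amino groups and C3. In the drawn structures C3-N8 drops to a single bond. The four reacting atoms C5, C3, N8 and N1 are linked in turn by the bonds that change, so they form a ring of four atoms at the transition state. The amino group thus travels from one corner of this ring to the opposite one while C5 and C3 become joined.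

Three questions are open. How high does the energy stand at the top of the path? Where on the path does the transition state lie? Do the ring closure at C5 and the departure of N1 from C5 happen at one time, or one after the other?

Two conventions are needed to follow the path: bond orders are Wiberg bond orders in the IAO basis, and unless something else is named, an energy here is an electronic energy at B3LYP-D3(BJ)/def2-SVP in the gas phase, and a barrier is counted from the minimum at the reactant end of the path.

The place to look in the middle of the path is the gap between the two carbon atoms, set against the link that still holds N1 to the carbonyl carbon. The calculation gives a point there: at 51% of the stretch of the path in which the bonds change the electronic energy at B3LYP-D3(BJ)/def2-SVP in the gas phase is 89.5 kcal/mol above the minimum at the reactant end of the path, with C5-C3 at 1.73 Å (bond order 0.43), N1-N8 at 2.05 Å (0.18), C5-N1 at 1.49 Å (0.92).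

The summit comes next. According to the calculation, the transition state lies at 67% of the stretch of the path in which the bonds change. The climb to it comes out as a barrier of 109.8 kcal/mol in electronic energy above the minimum at the reactant end of the path at B3LYP-D3(BJ)/def2-SVP in the gas phase. On the same geometries the calculation gives a barrier of 110.6 kcal/mol in electronic energy above the minimum at the reactant end of the path at ωB97M-V/def2-TZVP//B3LYP-D3(BJ)/def2-SVP in the gas phase.

Beyond the summit the things to look at are the distance of the amino nitrogen from its old partner and from its new one, and the length of the ring bond. At the product end the calculation shows that at 99% of the stretch of the path in which the bonds change the electronic energy at B3LYP-D3(BJ)/def2-SVP in the gas phase is 92.6 kcal/mol above the minimum at the reactant end of the path, with C5-C3 at 1.49 Å (bond order 0.90), N1-N8 at 1.44 Å (1.00), C5-N1 at 2.24 Å (0.13).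

There remains the question of sequence for the two bonds at the carbonyl carbon, and the calculation finds that along the path C5-N1 lags behind C5-C3.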